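All the forecaster had in front of it were the drawn structures, the bonds that change, the level and the medium; no number from the calculation reached it. Here is the step as drawn: `CC(=O)c1ccc(/[C:7](=[N:2]\C)[N:9]=[N+:8]=[N-:6])cc1>>CC(=O)c1ccc(-[c:7]2[n:2](C)[n:6][n:8][n:9]2)cc1`. The step drawn here, read from left to right, is an azide-tetrazole ring closure.

Read it as you would read a scheme on a whiteboard. On the left, C7 carries a benzene ring with an acetyl group at the para position. C7 also has a double bond to N2, which bears a methyl group. The remaining bond from C7 goes to N9, and the azide chain runs on from there through N8 to the end nitrogen N6. On the right the chain has closed up. The product is drawn with a five-membered ring of one carbon and four nitrogens, and it keeps the methyl group and the aryl group. The one new bond is N2-N6, and nothing is drawn as broken. The remaining changes are shifts in bond order among atoms that stay joined.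

The forecaster pictured the lone pair on N2 being delivered to N6. It reasoned that the step would be a ring closure with no bond to break. It expected the climb to stay below that of steps that break bonds. It reasoned that the cost would come from bending the azide chain toward N2 and from losing some conjugation. The forecaster judged that the acetyl group would have a small net effect on the barrier. It expected the azide to be appreciably bent at the transition state. It concluded that the new bond would stand midway between its nonbonded and bonded lengths and that the transition state would be central. It guessed one figure for the barrier and one for the N2-N6 distance.

Now to the calculation, starting with the height of the step. The level is PBE0-D3(BJ)/def2-TZVP//B3LYP-D3(BJ)/def2-SVP in the gas phase and the energies are given in electronic energy, unless something else is named; a barrier is counted from the minimum at the reactant end of the path. The calculation gives the step a 13.9 kcal/mol barrier in electronic energy above the minimum at the reactant end of the path at PBE0-D3(BJ)/def2-TZVP//B3LYP-D3(BJ)/def2-SVP in the gas phase. The blind forecast of 20.0 kcal/mol for the barrier in electronic energy above the minimum at the reactant end of the path at PBE0-D3(BJ)/def2-TZVP//B3LYP-D3(BJ)/def2-SVP in the gas phase lies 6.1 kcal/mol over the calculated value. The balance of the step comes to a -22.8 kcal/mol reaction energy in electronic energy between the minima at the two ends of the path at PBE0-D3(BJ)/def2-TZVP//B3LYP-D3(BJ)/def2-SVP in the gas phase.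

Next comes the bond that closes the ring. The finished ring has an N2-N6 distance of 1.35 Å at the product end of the path, and the optimised transition state has an N2-N6 distance of 2.20 Å at the transition state. The forecast of 2.02 Å for N2-N6 is 0.18 Å shorter than the calculated value.

Charges and bond orders come next. The bond orders are of Wiberg's kind, in the IAO basis and the charges are IAO charges, at B3LYP-D3(BJ)/def2-SVP. At N2 the charge runs from -0.32 e on N2 at the reactant end of the path to -0.25 e on N2 at the transition state. At N6 it runs from -0.13 e on N6 at the reactant end of the path to -0.08 e on N6 at the transition state. The forming bond has a bond order of 0.32 for N2-N6, and N2-N6 has covered 23% of the way to its product bond order. The other three changing bonds stand at a bond order of 1.09 for C7-N9, a bond order of 1.74 for N2-C7 and a bond order of 2.21 for N8-N6. Along the path the bonds change in one stage. The blind forecast that the transition state would be central does not hold: the saddle point is early.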